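Exam question: how high is the barrier for this addition to the cyclic alkene, and how far does that number differ from level to level on one set of structures?

In the alkene `CC(C)O[C:6]1=[CH:7]CCCC1`, C6 carries the isopropoxy group through its oxygen, while C7 carries one hydrogen. Each of the two alkene carbons also has a methylene group of the six-membered ring next to it. The other partner, `[N-:2]=[N+:3]=[O:8]`, is a chain of three atoms: N2 at one end with a formal negative charge, N3 in the centre with a formal positive charge, and O8 at the other end. The step as drawn is `[N-:2]=[N+:3]=[O:8].CC(C)O[C:6]1=[CH:7]CCCC1>>CC(C)O[C@:6]12CCCC[C@H:7]1[O:8][N:3]=[N:2]2`.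

As drawn, from left to right, this step is a 1,3-dipolar cycloaddition of nitrous oxide to an alkene.

Two bonds form, O8-C7 and N2-C6. The drawn product holds a new five-membered ring of C6, C7, O8, N3 and N2, fused to the six-membered ring. C7-C6 drops to a single bond, and O8-N3 drops to a single bond.

The saddle point and the minima on both sides were optimised at B3LYP-D3(BJ)/def2-SVP, and every other level here is a single point on those structures. At the saddle point the reacting atoms form a ring of five atoms. What barrier does each level give, what reaction energy does each level give, and how far does each single point stand from the geometry's own level?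

The setting, unless another is named: electronic energy, B3LYP-D3(BJ)/def2-SVP, the gas phase, with a barrier measured from the separated molecules.

The climb to the saddle point comes out as a 27.8 kcal/mol barrier in electronic energy above the separated molecules at B3LYP-D3(BJ)/def2-SVP in the gas phase. The first single point gives a 32.5 kcal/mol barrier in electronic energy above the separated molecules at B3LYP/6-31G(d)//B3LYP-D3(BJ)/def2-SVP in the gas phase. Turning to the other functional, the calculation has a 29.2 kcal/mol barrier in electronic energy above the separated molecules at PBE0-D3(BJ)/def2-SVP//B3LYP-D3(BJ)/def2-SVP in the gas phase. The remaining single point yields a 32.1 kcal/mol barrier in electronic energy above the separated molecules at PBE0-D3(BJ)/def2-TZVP//B3LYP-D3(BJ)/def2-SVP in the gas phase.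

Now the two ends of the step. The geometry's own level has a reaction energy of -6.0 kcal/mol in electronic energy between the separate, relaxed molecules of the two sides at B3LYP-D3(BJ)/def2-SVP in the gas phase. Next comes a reaction energy of -3.6 kcal/mol in electronic energy between the separate, relaxed molecules of the two sides at B3LYP/6-31G(d)//B3LYP-D3(BJ)/def2-SVP in the gas phase. The single points with the other functional give a reaction energy of -10.0 kcal/mol in electronic energy between the separate, relaxed molecules of the two sides at PBE0-D3(BJ)/def2-SVP//B3LYP-D3(BJ)/def2-SVP in the gas phase and a reaction energy of -7.3 kcal/mol in electronic energy between the separate, relaxed molecules of the two sides at PBE0-D3(BJ)/def2-TZVP//B3LYP-D3(BJ)/def2-SVP in the gas phase.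

What remains is the distance of each barrier from the geometry's own level, taken in the same order. For the first pair, from B3LYP-D3(BJ)/def2-SVP to B3LYP/6-31G(d)//B3LYP-D3(BJ)/def2-SVP the barrier, counted from the separated molecules, rises by 4.7 kcal/mol; both barriers are in electronic energy in the gas phase. For the second pair, from B3LYP-D3(BJ)/def2-SVP to PBE0-D3(BJ)/def2-SVP//B3LYP-D3(BJ)/def2-SVP the barrier, counted from the separated molecules, rises by 1.4 kcal/mol; both barriers are in electronic energy in the gas phase. For the third pair, from B3LYP-D3(BJ)/def2-SVP to PBE0-D3(BJ)/def2-TZVP//B3LYP-D3(BJ)/def2-SVP the barrier, counted from the separated molecules, rises by 4.3 kcal/mol; both barriers are in electronic energy in the gas phase.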